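In `N#C[C@@H:9]1[C:6](=O)[CH:8]=[C:7]1c1ccncc1>>N#C/[CH:9]=[C:7](/c1ccncc1)[CH:8]=[C:6]=O`, C6-C9 breaks, C7-C9 and C6-C8 each rise to a double bond, and C8-C7 drops to a single bond.

The step drawn here, read from left to right, is an electrocyclic ring opening of a cyclobutenone to a vinylketene.

The reactant is a four-membered carbon ring, with the atoms in the order C9, C6, C8, C7. C6 is the ketone carbon and bears a double-bonded oxygen. C8 carries one hydrogen and is double-bonded to C7. C7 carries a pyridine ring, joined through the carbon opposite the ring nitrogen. C9 carries the cyano group and one hydrogen, and it is a stereocentre as drawn.

The product is an open chain, with the cyano group on C9 at one end and the oxygen on C6 at the other. C6 has double bonds on both sides, one to C8 and one to oxygen, and this is the ketene end. C8 and C9 each carry one hydrogen and flank C7, which holds the pyridine ring. Across C7-C9 the product is drawn with the cyano group trans to the pyridine ring and cis to C8, and C9 is a stereocentre no longer.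

The geometries come from B3LYP-D3(BJ)/def2-SVP and stay the same at both levels; all energies are electronic energies in the gas phase; each reaction energy is taken between the minima at the two ends of the path. The reaction energy of this step is -6.6 kcal/mol at M06-2X/def2-TZVP, -4.3 kcal/mol at ωB97M-V/def2-TZVP: the reaction energy shifts by +2.3 kcal/mol. Among the 127 steps counted for this class, the median shift is +2.6 kcal/mol, with eight of ten between +2.1 kcal/mol and +3.4 kcal/mol; this step, one of those counted, lies inside that span. With a further step of this class in hand, add 2.6 kcal/mol to its reaction energy at M06-2X/def2-TZVP to estimate the one at ωB97M-V/def2-TZVP, give or take 0.8 kcal/mol (how far that span reaches from its median); the margin tells how well the one level can stand in for the other in this class, not how accurate either is. This step by the rule: -6.6 kcal/mol plus 2.6 kcal/mol comes to -4.0 kcal/mol; at ωB97M-V/def2-TZVP the calculation gives -4.3 kcal/mol, 0.3 kcal/mol away, inside the margin; taken over unchanged, the value at M06-2X/def2-TZVP would lie 2.3 kcal/mol from the one at ωB97M-V/def2-TZVP.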